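A: Here is what the forecaster saw: `[O-:3][C@]([NH2+:1]CCC)(C[C@@H](N)Cn1nnc(n1)-c1ccc(cc1)Oc1sc2ccccc2n1)OCC(F)(F)F.[c:8]1([nH:6]cccc1)=[O:2]>>c1cc2c(nc(Oc3ccc(cc3)-c3nn(nn3)C[C@H](N)C[C@@]([OH:3])(OCC(F)(F)F)[NH:1]CCC)s2)cc1.[OH:2][c:8]1[n:6]cccc1`. The forecaster thought that the charges in the substrate would have only weak contacts to support them in the gas phase.

B: Name the step as drawn.

A: The step is a proton relay by way of 2-pyridone that turns a zwitterionic tetrahedral adduct into the neutral one.

B: Which bonds are in play?

A: O3-H6 and H1-O2 form, while N1-H1 and N6-H6 break. N1 bears the propyl group and H1, and it sits on the same carbon as O3 and the trifluoroethoxy group. In the pyridone, H6 sits on N6, and O2 is the carbonyl oxygen.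

B: What did the forecaster make of the two protons?

A: It reasoned that the strongly basic O3 would pull H6 first. The forecaster expected O2 to be a poor base while N6 bore its proton. It reasoned that O2 would grow much more basic as H6 left, and that O2 would then draw H1 off N1. The highest point should lie where H6 is largely on O3 and H1 is beginning to move.

B: Where would that put H1 at the top of the barrier?

A: The forecaster reasoned that neutralising the charges would make the step strongly downhill. It also judged the ammonium nitrogen to be a fairly good acid. It concluded that H1 should sit nearer N1 than O2 at the saddle, with N1-H1 moderately stretched.

B: And what would the barrier pay for?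

A: The forecaster reasoned that the barrier would mainly reflect the loss of the favourable weak contacts in the reactant, and that the ring of atoms would cost something more.

B: Now the calculation. What is its setting?

A: For the energies, the measure is gas-phase electronic energy, from the starting minimum; in that minimum the molecules form a single complex. Behind energies and structures stands a neural network potential, OrbMol v2.

B: What is the balance between the two sides of the step?

A: The calculation returns a -6.2 kcal/mol reaction energy between the path's two minima, where the products lie together as one complex.

B: And how high is the climb?

A: The step has a barrier of 4.1 kcal/mol. The blind forecast of 3.0 kcal/mol for the barrier lies 1.1 kcal/mol under the calculated value. A single arrangement and conformer of the partners was followed, and a lower one may exist.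

B: Take the proton H6 next. What do the bonds look like?

A: For the bonds, the bond orders are Wiberg values, by GFN2-xTB. The optimised structures have N6-H6 of length 1.05 Å in the path's first minimum and N6-H6 at 1.33 Å at the saddle point. On the receiving side stand O3-H6 at 1.16 Å at the saddle and O3-H6 at 1.00 Å at the product end of the path. The saddle point carries a bond order of 0.38 for N6-H6 at the transition state and a bond order of 0.49 for O3-H6.

B: What about the carbonyl group of the pyridone?

A: In the ring, the saddle point has a bond order of 1.37 for O2-C8.

B: How do the two protons compare in the one picture at the saddle point?

A: N6-H6 in the transition structure, 1.33 Å, is longer than N1-H1, 1.10 Å. On the oxygen side, H1-O2 at the transition state, 1.48 Å, is longer than O3-H6, 1.16 Å. The two bonds to H1 carry a bond order of 0.69 for N1-H1 at the transition state and a bond order of 0.19 for H1-O2.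

B: And N1-H1 in length?

A: The geometries show an N1-H1 distance of 1.05 Å at the path's start and N1-H1 at 1.10 Å in the transition structure. The forecast of 1.18 Å for N1-H1 is 0.08 Å longer than the calculated value.

B: What about H1-O2?

A: The calculation places H1-O2 at 1.00 Å at the path's product end and H1-O2 at 1.48 Å in the transition state. The forecast of 1.40 Å for H1-O2 is 0.08 Å shorter than the calculated value. The potential approximates ωB97M-V in def2-TZVPD. A correction fitted to DFT on similar steps lowered the energy of the saddle point by three tenths of a kcal/mol. The electronic energies hold no zero-point energy, while a hydrogen moves in this step.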